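At the reactant end of the path, before any bond has started to change, there is one molecule, `O=[C:3]1[CH2:6][CH2:7][O:2]1`. Its ring has four atoms, C3, C6, C7 and O2, linked in that order, with O2 bonded back to C3. C3 is the carbonyl carbon: it carries the exocyclic oxygen, which has no label, and it is bonded to C6 and O2 in the ring. C6 and C7 are methylene carbons, each with two hydrogens; C6 stands next to the carbonyl carbon, and C7 stands next to the ring oxygen O2. Beyond the carbonyl oxygen, the ring carries hydrogen alone. The step as drawn is `O=[C:3]1[CH2:6][CH2:7][O:2]1>>O=[C:3]=[CH2:6].[CH2:7]=[O:2]`. As drawn, from left to right, this step is a [2+2] cycloreversion of a beta-lactone to a ketene and a carbonyl compound.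

The two products divide the ring between them. The ketene `O=[C:3]=[CH2:6]` takes C3, C6 and the carbonyl oxygen; the carbonyl compound, formaldehyde, `[CH2:7]=[O:2]`, takes C7 and O2. Two ring bonds break, C6-C7 and O2-C3. They stand opposite each other in the ring and share no atom. The other two ring bonds stay. C6-C3 rises to a double bond in the ketene. C7-O2 rises to a double bond in formaldehyde. The neighbours of each atom can be counted from the drawings. C3 has three neighbours in the reactant and two in the ketene, the carbonyl oxygen and C6, with a double bond to each. C6 parts from C7 and ends as a terminal methylene carbon. C7 parts from C6 and ends as the carbon of formaldehyde, with its two hydrogens. O2 parts from C3 and ends bonded to C7 alone. All four hydrogens stay on the carbons that bear them in the reactant, and the carbonyl oxygen stays on C3. The four bonds of the ring are thus the whole of what changes, and the product end of the path holds two separate molecules.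

A bond's progress is the share made of its change in Wiberg bond order from end to end of the path; the energies, electronic, in the gas phase, at B3LYP-D3(BJ)/def2-SVP, count from the minimum at the reactant end of the path. 56.8 kcal/mol up to the saddle point, +29.3 kcal/mol from end to end of the path. At the saddle point C6-C7 measures 2.20 Å (bond order 0.39) and O2-C3 measures 1.85 Å (bond order 0.39). 63%: so far, on the mean, the two breaking bonds have come at the saddle point; over 143 steps of the class, computed alike, the median is 62%, and the middle eight tenths run from 55% to 68%: this step lies inside that span. Cut in two at their median reaction energy, +25.4 kcal/mol, these steps part so: the less uphill half has its saddle points at a median of 57%, the other half at 65%: in this class the bonds have come less far at the saddle points of the less uphill steps; this step is of the more uphill half. Three classes, computed alike and ordered by their median reaction energies, each with that median and, behind it, the median of how far the bonds have come at its saddle points: 258 steps of the kind a 1,3-dipolar cycloaddition of an azomethine ylide to an alkene: -43.0 kcal/mol, 27%; 120 steps of the kind a propargyl Claisen-type [3,3]-sigmatropic rearrangement to an allene: -24.9 kcal/mol, 38%; this step's own class, 143 steps: +25.4 kcal/mol, 62%. On a next step of this step's class allow for 7 points to either side of the class's median: eight of ten or more of its steps lie within that; less far the less uphill that next step is.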